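What does it take to snap this open chain shut into a five-membered ring? The step runs like this: `C[C:8](=[CH2:4])[N-:1][N+:9]#[C:6]c1ccccc1Cl>>C[C:8]1=[N:1][N:9]=[C:6](c2ccccc2Cl)[CH2:4]1`. The step drawn here, read from left to right, is a 1,5-electrocyclisation of an N-vinyl nitrile imine.

Start with the left side. C4 is a methylene end, double-bonded to C8, and C8 also holds a methyl group and N1. N1, drawn with a minus sign, is tied to N9, drawn with a plus sign, and N9 is triple-bonded to C6. C6 carries a benzene ring with a chlorine on the ortho position. The two ends of the chain are C4 and C6. On the right they are joined, and the ring holds C8, N1, N9, C6 and C4. One bond forms, C6-C4, and nothing breaks as drawn. The rest is reshuffling: N1-C8 rises to a double bond, C8-C4 drops to a single bond, and C6-N9 goes from triple to double. The chlorophenyl group stands right on C6, one of the two closing atoms, and the methyl group stands on C8, next to the other.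

By bond order is meant the Wiberg bond order in the IAO basis, by charge the IAO charge, at B3LYP-D3(BJ)/def2-SVP. How long is the new bond at the saddle point, and how far has each bond moved there? Does charge shift on the two closing carbons? How high is the climb, and where does the step end?

The saddle point shows a C6-C4 distance of 2.40 Å at the transition state, on the way to a C6-C4 distance of 1.51 Å at the product end of the path. The optimised structure has C6-C4 with a bond order of 0.32 at the transition state, and C6-C4 stands at 27% of its change in bond order. The transition state is early. Around the forming ring, the same structure has N1-C8 with a bond order of 1.29 at the transition state and C8-C4 with a bond order of 1.55. The other two ring bonds on the list of changes come with C6-N9 with a bond order of 1.96 and N1-N9 with a bond order of 1.37. Along the path the bonds change in one stage.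

As for the closing carbons, the methylene end comes with a charge of -0.38 e on C4 at the reactant end of the path and then a charge of -0.37 e on C4 at the transition state. Its partner comes with a charge of 0.05 e on C6 at the reactant end of the path and then a charge of 0.04 e on C6 at the transition state.

Now the climb. What follows is enthalpy at ωB97M-V/def2-TZVP on geometries from B3LYP-D3(BJ)/def2-SVP in the gas phase wherever nothing else is named, with each barrier counted from the minimum at the reactant end of the path. The calculation gives a barrier of 13.7 kcal/mol in enthalpy above the minimum at the reactant end of the path at ωB97M-V/def2-TZVP//B3LYP-D3(BJ)/def2-SVP in the gas phase. The ring closes with a reaction energy in enthalpy between the minima at the two ends of the path at ωB97M-V/def2-TZVP//B3LYP-D3(BJ)/def2-SVP in the gas phase that comes to -49.4 kcal/mol.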